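`Brc1ccc([C:1](=[CH:8]/[CH:6]=[CH2:3])/[CH:7]=[CH:9]\[CH3:2])cc1`

Let us start at the board with the two molecules as drawn, `C=C/C=C(\C=C/C)c1ccc(Br)cc1` and `C=C/C=C(\C=C/C)CC`. Each has a methyl end, C2, carrying H2, and a methylene end, C3, and between them runs the chain C9, C7, C1, C8, C6. H2 leaves C2 and lands on C3: one bond forms and one breaks. C2-C9, C7-C1 and C8-C6 rise to double bonds, while C9-C7, C1-C8 and C6-C3 drop to single bonds. Both sides of the arrow are the same structure. The group that varies sits on C1, in the middle of the chain: a 4-bromophenyl ring in one member, an ethyl group in the other. That places it three bonds from C2 and three bonds from C3, on an atom whose two chain bonds both change order.

What should the group do to the barrier? The forecaster reasoned that a flat aryl ring on C1 would be pushed partly out of conjugation in the reactant. It pictured electron density spread along the carbon chain at the transition state, with C1 at the middle. An aryl ring should share that density and stabilize the transition state more than the reactant. The forecaster expected the ethyl group to be nearly neutral in both. The forecaster concluded that the 4-bromophenyl member would have the lower barrier. It guessed a size for that gap as well.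

Energies are given in electronic energy at ωB97M-V/def2-TZVP//B3LYP-D3(BJ)/def2-SVP in the gas phase, unless something else is named, and a barrier is counted from the reactant at its lowest located minimum. On the ordering of the two members, the blind forecast that the 4-bromophenyl member would have the lower barrier holds: the barrier in electronic energy above the reactant at its lowest located minimum at ωB97M-V/def2-TZVP//B3LYP-D3(BJ)/def2-SVP in the gas phase for the ethyl member, 28.5 kcal/mol, is higher than that for the 4-bromophenyl member, 27.2 kcal/mol. The blind forecast of 1.5 kcal/mol for the gap by which the 4-bromophenyl member would lie below the other, both barriers taken in electronic energy above the reactant at its lowest located minimum at ωB97M-V/def2-TZVP//B3LYP-D3(BJ)/def2-SVP in the gas phase, came out 0.2 kcal/mol too large, which counts as a hit. Read from one member to the other, the barrier in electronic energy above the reactant at its lowest located minimum at ωB97M-V/def2-TZVP//B3LYP-D3(BJ)/def2-SVP in the gas phase of the 4-bromophenyl member lies 1.3 kcal/mol below that of the ethyl member.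

Now we turn to the transition states, and we take the two bonds to H2, H2-C3 forming and H2-C2 breaking, in each member. By bond order is meant the Wiberg bond order in the IAO basis, at B3LYP-D3(BJ)/def2-SVP. H2-C2 and H2-C3 are about equally far along at the transition state of the 4-bromophenyl member. We put that question to the ethyl member too, and at the transition state of the ethyl member, H2-C2 and H2-C3 are about equally far along. Setting the members side by side on the progress of these two bonds, the two members are about the same in the mean share of their change in bond order that the two forming and breaking bonds have made, the share of its change in bond order that H2-C3 has made, the share of its change in bond order that H2-C2 has made and the synchronicity, all at the transition state. For the position of the saddle point on the path, the transition state is central in both members.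

Where does the step end? The reaction energy in electronic energy between the separate, relaxed molecules of the two sides at ωB97M-V/def2-TZVP//B3LYP-D3(BJ)/def2-SVP in the gas phase for the ethyl member, 0.0 kcal/mol, and that for the 4-bromophenyl member, 0.0 kcal/mol, are about the same. We close on the barriers of the method that supplied the geometries, where the barrier in electronic energy above the reactant at its lowest located minimum at B3LYP-D3(BJ)/def2-SVP in the gas phase for the ethyl member, 20.9 kcal/mol, and that for the 4-bromophenyl member, 20.8 kcal/mol, are about the same.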